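`C1CC12[CH:9]=[CH:4][CH:3]=[CH:7]2.O=[N+]([O-])[CH:1]=[CH2:2]>>O=[N+]([O-])[C@H:1]1[C@@H:7]2C3(CC3)[C@@H:9]([CH:4]=[CH:3]2)[CH2:2]1`

`C1CC12[CH:9]=[CH:4][CH:3]=[CH:7]2.O=C[CH:1]=[CH2:2]>>O=C[C@@H:1]1[C@H:7]2C3(CC3)[C@H:9]([CH:4]=[CH:3]2)[CH2:2]1`

The two reactions drawn here belong to one class: read from left to right, each is a Diels-Alder reaction.

Both the nitro member and the formyl member start from the same diene and change the same bonds. The diene is a five-membered carbon ring with double bonds at C9-C4 and C3-C7. Its fifth ring atom, unlabelled, lies between C9 and C7 and is shared with a three-membered carbon ring, so that carbon is a spiro centre. The partner in each member is an alkene, C1 double-bonded to C2, and C2 is a bare methylene end. No bond breaks in either member. C9-C2 and C7-C1 form, two new bonds. C9-C4, C3-C7 and C2-C1 each drop to a single bond, and C4-C3 rises to a double bond. The one change is the group on C1, an atom that gains a bond. In the nitro member it is a nitro group, its nitrogen bonded straight to C1, and the partner is nitroethene. In the formyl member it is a formyl group, its carbonyl carbon bonded straight to C1, and the partner is acrolein. Each product is a bridged bicycle: a new six-membered ring runs through C1, C2, C9, C4, C3 and C7, the spiro carbon bridges C9 and C7, and the group stays on C1.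

At 1.0 kcal/mol or less a gap counts as too close to call; the kind of energy and the medium stay the same throughout: electronic energy, in the gas phase; no structure is optimised anew for either level: the geometries are those of B3LYP-D3(BJ)/def2-SVP; the two barriers have the same kind of zero: the separated molecules.

At B3LYP-D3(BJ)/def2-SVP, the nitro member has a barrier of 5.3 kcal/mol and the formyl member one of 7.6 kcal/mol: the two lie 2.3 kcal/mol apart, and the nitro member has the lower barrier.

At ωB97M-V/def2-TZVP the barrier is 11.1 kcal/mol for the nitro member and 13.7 kcal/mol for the formyl member; the nitro member's is the lower by 2.6 kcal/mol.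

Between B3LYP-D3(BJ)/def2-SVP and ωB97M-V/def2-TZVP the two barriers move by +5.8 kcal/mol (the nitro member) and +6.1 kcal/mol (the formyl member): the gap (the formyl member's barrier less the nitro member's) goes from +2.3 kcal/mol to +2.6 kcal/mol and so moves by 0.3 kcal/mol.

For the 3,504 pairs counted in this class, which 3,747 reactions make up, the median size of a barrier's move is 6.8 kcal/mol, that of a gap's move 0.4 kcal/mol; 0.8 kcal/mol or less is the move of eight gaps in ten; the order that is called at B3LYP-D3(BJ)/def2-SVP, in 2,050 pairs, stands at ωB97M-V/def2-TZVP in 1,708, is turned round in 3 and is too close to call in 339; this pair is one of those counted.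

When a further pair of the class is taken up, what the gap is at B3LYP-D3(BJ)/def2-SVP serves as the estimate at ωB97M-V/def2-TZVP, and eight of ten stay within 0.8 kcal/mol of that; a single barrier is another matter: its median move, 6.8 kcal/mol, is at least twice the gap's, 0.4 kcal/mol; none of these numbers says how accurate either level is.

This pair's gap moves by 0.3 kcal/mol, within the allowance of 0.8 kcal/mol; the nitro member has the lower barrier at B3LYP-D3(BJ)/def2-SVP and at ωB97M-V/def2-TZVP alike: the order holds.

How often such an estimate holds was counted on some computed cases of the class; for further cases it may hold less often.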